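`O=[C:6]=[CH:2]Cl.C1CC([CH:9]=[O:5])C1`

I have to make C2-C9 and C6-O5. Those are the two new bonds. C2-C6 drops to a single bond. C9-O5 drops to a single bond. No bond is drawn as breaking.

Now I check the atoms. In `O=[C:6]=[CH:2]Cl`, C6 carries its oxygen and is doubly bonded to C2. C2 carries the chlorine and one hydrogen. In `C1CC([CH:9]=[O:5])C1`, C9 is doubly bonded to O5 and carries a cyclobutane ring. The product is `O=[C:6]1[C@H:2](Cl)[C@H:9](C2CCC2)[O:5]1`. C6, C2, C9 and O5 now form a ring of four atoms. C6 keeps its outer oxygen, C2 keeps the chlorine, and C9 keeps the cyclobutane ring. That settles the structures.

Next I fix the geometries. The saddle point and the minima on both sides were optimised at B3LYP-D3(BJ)/def2-SVP. Every other level I take here is a single point on those geometries.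

So I have some open questions. How high is the barrier at the geometry's own level? What does the whole step release there? What does each other level give for this one saddle point, and how far does its number lie from the first?

I start at home. The level is B3LYP-D3(BJ)/def2-SVP in the gas phase and the energies are given in electronic energy, unless something else is named; a barrier is counted from the separated molecules. For this saddle point, the calculation finds a barrier in electronic energy above the separated molecules at B3LYP-D3(BJ)/def2-SVP in the gas phase that comes to 12.1 kcal/mol. The whole step carries a reaction energy in electronic energy between the separate, relaxed molecules of the two sides at B3LYP-D3(BJ)/def2-SVP in the gas phase that comes to -39.4 kcal/mol. That is my reference.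

Now I change the basis set alone and take B3LYP-D3(BJ)/def2-TZVP. The saddle point carries a barrier in electronic energy above the separated molecules at B3LYP-D3(BJ)/def2-TZVP//B3LYP-D3(BJ)/def2-SVP in the gas phase that comes to 15.0 kcal/mol. The whole step comes with a reaction energy in electronic energy between the separate, relaxed molecules of the two sides at B3LYP-D3(BJ)/def2-TZVP//B3LYP-D3(BJ)/def2-SVP in the gas phase that comes to -32.5 kcal/mol. In electronic energy in the gas phase, the change from B3LYP-D3(BJ)/def2-SVP to B3LYP-D3(BJ)/def2-TZVP//B3LYP-D3(BJ)/def2-SVP raises the barrier, counted from the separated molecules, by 2.9 kcal/mol.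

Next I keep that basis set and change the functional, which brings me to ωB97M-V/def2-TZVP. Here the calculation has a barrier in electronic energy above the separated molecules at ωB97M-V/def2-TZVP//B3LYP-D3(BJ)/def2-SVP in the gas phase that comes to 16.6 kcal/mol. For the whole step I get a reaction energy in electronic energy between the separate, relaxed molecules of the two sides at ωB97M-V/def2-TZVP//B3LYP-D3(BJ)/def2-SVP in the gas phase that comes to -39.3 kcal/mol. In electronic energy in the gas phase, the change from B3LYP-D3(BJ)/def2-SVP to ωB97M-V/def2-TZVP//B3LYP-D3(BJ)/def2-SVP raises the barrier, counted from the separated molecules, by 4.5 kcal/mol.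

Two levels remain, each with a basis set of another family. I take the first of them now. The saddle point stands at a barrier in electronic energy above the separated molecules at B3LYP/6-31G(d)//B3LYP-D3(BJ)/def2-SVP in the gas phase that comes to 16.3 kcal/mol. The whole step carries a reaction energy in electronic energy between the separate, relaxed molecules of the two sides at B3LYP/6-31G(d)//B3LYP-D3(BJ)/def2-SVP in the gas phase that comes to -33.7 kcal/mol. In electronic energy in the gas phase, the change from B3LYP-D3(BJ)/def2-SVP to B3LYP/6-31G(d)//B3LYP-D3(BJ)/def2-SVP raises the barrier, counted from the separated molecules, by 4.2 kcal/mol.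

Now the last one. The computed saddle point has a barrier in electronic energy above the separated molecules at ωB97X-D/6-311+G(d,p)//B3LYP-D3(BJ)/def2-SVP in the gas phase that comes to 18.1 kcal/mol. The whole step comes with a reaction energy in electronic energy between the separate, relaxed molecules of the two sides at ωB97X-D/6-311+G(d,p)//B3LYP-D3(BJ)/def2-SVP in the gas phase that comes to -38.9 kcal/mol. In electronic energy in the gas phase, the change from B3LYP-D3(BJ)/def2-SVP to ωB97X-D/6-311+G(d,p)//B3LYP-D3(BJ)/def2-SVP raises the barrier, counted from the separated molecules, by 6.0 kcal/mol.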